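The forecaster could see the structures and the bonds that change, and it could see what was being asked. It could see no number from the calculation: no energy, no length, no bond order and no charge. Everything it reasoned came from the drawing alone.

What does the drawing show? The reaction is `[CH:3]#[N+:9][CH2-:8].CCC(=O)/[CH:4]=[CH:5]\C>>CCC(=O)[C@@H:4]1[CH2:8][N:9]=[CH:3][C@@H:5]1C`. As drawn, from left to right, this step is a 1,3-dipolar cycloaddition of a nitrile ylide to an alkene. Partner A is `[CH:3]#[N+:9][CH2-:8]`, which bears C3, C8 and N9, and partner B is `C/[CH:5]=[CH:4]\C(=O)CC`, which bears C4 and C5. Partner A is a short chain of three heavy atoms, with N9 in the middle, C3 at one end and C8 at the other. Partner B carries its double bond between C4 and C5. C4 bears the carbonyl group, which in turn bears an ethyl group, and C5 bears a methyl group. The partners join at both ends of partner A: C3-C5 forms, C8-C4 forms, C3-N9 drops from a triple to a double bond, and C5-C4 drops to a single bond. The product is drawn with a five-membered ring, and the carbonyl group and the methyl group sit on neighbouring ring carbons.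

How high should the climb be? The forecaster reasoned that partner A would be a very reactive species with a small gap to partner B. It concluded that the barrier should be low. It also thought that substituents on both alkene carbons would add somewhat to that climb.

Which of the two new bonds should be shorter at the saddle point? The forecaster pictured C3 as the carbon of partner A with the richest nucleophilic character. It expected C3 to reach toward C5 as the most electrophilic carbon of partner B. That contact would give the shorter distance, C3-C5. C8-C4 was expected to stay longer, since C4 would be busier and less electrophilic.

Where on the path should the saddle point sit? The forecaster argued that a low barrier and a strongly exothermic ring closure should place it early. Both forming bonds should then still be long.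

So much for the drawing. What is the shape of the path in the calculation? The path has a single stage. How high is the climb? The level is ωB97M-V/def2-TZVP//B3LYP-D3(BJ)/def2-SVP in the gas phase, the energies are given in electronic energy and a barrier is counted from the complex of the two partners, unless something else is named. On that footing the calculation gives a barrier of 6.7 kcal/mol above the complex of the two partners, in electronic energy at ωB97M-V/def2-TZVP//B3LYP-D3(BJ)/def2-SVP in the gas phase. The blind forecast of 9.0 kcal/mol for the barrier in electronic energy above the complex of the two partners at ωB97M-V/def2-TZVP//B3LYP-D3(BJ)/def2-SVP in the gas phase was 2.3 kcal/mol too high. For the whole step, the computed figure is a -68.6 kcal/mol reaction energy between the minima at the two ends of the path, in electronic energy at ωB97M-V/def2-TZVP//B3LYP-D3(BJ)/def2-SVP in the gas phase.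

What do the two forming bonds look like at the saddle point? The optimised structure has C3-C5 at 2.27 Å at the transition state. The forecast of 2.25 Å for C3-C5 was 0.02 Å too short, which counts as a hit. For the other new bond it shows C8-C4 at 2.73 Å. The forecast of 2.50 Å for C8-C4 was 0.23 Å too short. The same two bonds in the product show C3-C5 at 1.52 Å at the product end of the path and C8-C4 at 1.57 Å.

What does it cost to bring the partners into this shape? For partner A the calculation puts the price at 7.3 kcal/mol of electronic energy to distort partner A into its transition-state shape at B3LYP-D3(BJ)/def2-SVP in the gas phase. Partner B requires 4.9 kcal/mol of electronic energy to distort partner B into its transition-state shape at B3LYP-D3(BJ)/def2-SVP in the gas phase. Once distorted, the two partners meet with an electronic interaction energy of -12.6 kcal/mol between the two distorted partners at the transition state at B3LYP-D3(BJ)/def2-SVP in the gas phase.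

Which pair of orbitals faces each other across the reaction? Two of the orbitals in play are the HOMO of partner A at -5.8 eV at B3LYP-D3(BJ)/def2-SVP and the LUMO of partner B at -1.5 eV at B3LYP-D3(BJ)/def2-SVP. The reverse pairing uses the HOMO of partner B at -6.7 eV at B3LYP-D3(BJ)/def2-SVP and the LUMO of partner A at -0.4 eV at B3LYP-D3(BJ)/def2-SVP. The gap from the HOMO of partner B to the LUMO of partner A at B3LYP-D3(BJ)/def2-SVP, 6.2 eV, is larger than the gap from the HOMO of partner A to the LUMO of partner B at B3LYP-D3(BJ)/def2-SVP, 4.3 eV.

Has charge moved between the partners by the saddle point? Bond orders are Wiberg bond orders in the IAO basis and charges are IAO charges, at B3LYP-D3(BJ)/def2-SVP. On that scale, partner A has given up 0.19 e of charge at the transition state, and partner B has taken up 0.19 e of charge at the transition state.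

How far have the bonds come? The forming bonds show a bond order of 0.29 for C3-C5 at the transition state and a bond order of 0.15 for C8-C4. The two bonds already in place carry a bond order of 1.56 for C5-C4 and a bond order of 1.51 for N9-C8. C3-C5 has covered 28% of the way to its product bond order, and C8-C4 has covered 15% of the way to its product bond order. The two forming bonds have made 22% of their change in bond order on average. The blind forecast that the transition state would be early holds: this is an early transition state.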